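What does this step do to its atoms, from the molecule on the left to the molecule on the right?

Let us start with the groups that sit at the reacting atoms, as drawn in `CC(=O)c1ccc([C:6](=[CH2:9])[N-:1][N+:7]#[C:3]C)cc1>>CC(=O)c1ccc([C:6]2=[N:1][N:7]=[C:3](C)[CH2:9]2)cc1`.

The step drawn here, read from left to right, is a 1,5-electrocyclisation of an N-vinyl nitrile imine.

The left side is a single open-chain molecule. C6 carries a benzene ring, and that ring bears an acetyl group at the position opposite C6. C6 is also joined by a double bond to C9, a methylene end. N1, bonded to C6, bears a formal negative charge, and N7, bonded to N1, bears a formal positive charge. N7 is joined to C3 by a triple bond, and C3 carries a methyl group. Read along the drawing, the chain runs from C9 through C6, N1 and N7 to C3, and its two ends are the atoms that meet.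

The right side is again a single molecule, now with a five-membered ring of three carbons and two adjacent nitrogens. One ring carbon carries the acetyl-bearing benzene ring and another carries the methyl group.

The new bond is C3-C9, and it closes the ring. No bond is marked as breaking outright. C3-N7 drops to a double bond, C6-C9 drops to a single bond, and N1-C6 rises to a double bond. The formal charges on N1 and N7 are gone from the right side, which is drawn neutral at every atom.

In this class one molecule becomes another; the geometries, the harmonic frequencies and the energies all come from one level, B3LYP-D3(BJ)/def2-SVP in the gas phase; each reaction energy is the difference between the reactant and the product, each at its lowest located minimum: what the product side has, less what the reactant side has; each species counts as an ideal gas at 1 atm, 298.15 K.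

A correction of +4.3 kcal/mol leads from this step's reaction energy of -41.2 kcal/mol in electronic energy to -36.9 kcal/mol in free energy.

The correction splits into +0.6 kcal/mol from zero-point energy and thermal enthalpy and +3.7 kcal/mol from the entropy term.

Over 14,077 computed steps of every class in which one molecule becomes another (up to 26 non-hydrogen atoms), 0.0 kcal/mol is the median correction, and from -1.7 kcal/mol to +2.8 kcal/mol lie four in five; so a step of no known class is estimated by its electronic reaction energy unchanged, with 2.8 kcal/mol as the margin.

Set apart as this class, 133 counted steps show a median correction of +3.5 kcal/mol, with +2.4 kcal/mol to +4.0 kcal/mol for four in five; this step's own correction lies over that range.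

On a further step of the class the estimate of the reaction energy in free energy is its electronic reaction energy plus 3.5 kcal/mol, give or take 1.1 kcal/mol (how far that range reaches from its median); the margins told here describe the correction's spread, not the reaction energy's accuracy.

This step by the coarser rule: -41.2 kcal/mol unchanged, against -36.9 kcal/mol from the calculation, a gap of 4.3 kcal/mol, outside that rule's margin of 2.8 kcal/mol.

By the class's median, -41.2 kcal/mol plus 3.5 kcal/mol, the estimate for this step is -37.7 kcal/mol: a gap of 0.8 kcal/mol to the computed -36.9 kcal/mol, inside the class's margin of 1.1 kcal/mol; on this step the class's rule is the closer of the two; a step beyond the end of the class's range that lies nearer the median can still lie inside the class's margin, which is that range's longer side. On the same geometries the more reliable ωB97M-V/def2-TZVP gives this step an electronic reaction energy of -51.7 kcal/mol.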